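The azide `C=C[N:2]=[N+:8]=[N-:7]` carries a vinyl group on N2, N8 stands in the middle of the chain, and the far end, N7, bears no group at all. The alkyne `[CH:4]#[C:1]COC(=O)OC` has a methylene carbonate arm on C1, and its other carbon, C4, bears a hydrogen. Each partner thus has one end with a group on it and one end without.

Which end can meet which? There are two ways to join them, and each makes two new bonds. On the substituted carbon at substituted nitrogen path, N2-C1 and N7-C4 form: `C=C[N:2]=[N+:8]=[N-:7].COC(=O)OC[C:1]#[CH:4]>>C=C[n:2]1[n:8][n:7][cH:4][c:1]1COC(=O)OC`. On the substituted carbon at terminal nitrogen path, N2-C4 and N7-C1 form: `C=C[N:2]=[N+:8]=[N-:7].COC(=O)OC[C:1]#[CH:4]>>C=C[n:2]1[n:8][n:7][c:1](COC(=O)OC)[cH:4]1`. Both products hold a ring of five atoms. In `C=C[n:2]1[n:8][n:7][cH:4][c:1]1COC(=O)OC` the carbon with the arm is bonded to the nitrogen with the vinyl group. In `C=C[n:2]1[cH:4][c:1](COC(=O)OC)[n:7][n:8]1` these two ring atoms are apart, and the carbon with the arm is bonded to N7.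

What would one look for in the structures alone? The forecaster reasoned that C1 should prefer the exposed end N7, so that the carbonate arm and the vinyl group would end up apart on the forming ring. The forecaster expected that on the other path both groups would have to splay to avoid each other, and that this would raise that barrier. The forecaster argued that orbital polarization should point the same way. The forecaster reasoned that the arm on C1 would enlarge the accepting coefficient on C4, and that N2 would be where the donor character of the azide is concentrated. The forecaster expected that the substituted carbon at terminal nitrogen path would have the lower barrier.

What follows is electronic energy at ωB97M-V/def2-TZVP on geometries from B3LYP-D3(BJ)/def2-SVP in the gas phase, with each barrier counted from the separated molecules, wherever nothing else is named. The blind forecast that the substituted carbon at terminal nitrogen path would have the lower barrier does not hold: the barrier in electronic energy above the separated molecules at ωB97M-V/def2-TZVP//B3LYP-D3(BJ)/def2-SVP in the gas phase on the substituted carbon at terminal nitrogen path, 18.7 kcal/mol, and that on the substituted carbon at substituted nitrogen path, 19.1 kcal/mol, are about the same.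

How wide is the gap between the two paths? In the calculation, the barrier in electronic energy above the separated molecules at ωB97M-V/def2-TZVP//B3LYP-D3(BJ)/def2-SVP in the gas phase of the substituted carbon at substituted nitrogen path and that of the substituted carbon at terminal nitrogen path lie 0.4 kcal/mol apart, which counts as about the same. On these figures, the substituted carbon at terminal nitrogen path and the substituted carbon at substituted nitrogen path lie too close to name a winner.

What do the transition states look like? To follow the new bonds on their way, a measure is needed: the bond orders are of Wiberg's kind, in the IAO basis, at B3LYP-D3(BJ)/def2-SVP. Take the path that joins N2 to C4. N2-C4 has made 22% of its change in bond order at the transition state of the substituted carbon at terminal nitrogen path, and N7-C1 has made 22% of its change in bond order. Put in one line, N2-C4 and N7-C1 are about equally far along at the transition state of the substituted carbon at terminal nitrogen path.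

The other path pairs the atoms the other way round. Here N2-C1 has made 20% of its change in bond order at the transition state of the substituted carbon at substituted nitrogen path, and N7-C4 has made 25% of its change in bond order.

How do the two saddle points compare as a whole? Counted over both new bonds, the mean share of their change in bond order that the two forming bonds have made at the transition state of the substituted carbon at terminal nitrogen path, 22%, and that at the transition state of the substituted carbon at substituted nitrogen path, 22%, are about the same. As for the balance between the two bonds, the synchronicity at the transition state of the substituted carbon at terminal nitrogen path, 0.98, is larger than that at the transition state of the substituted carbon at substituted nitrogen path, 0.91. On the position along the path, the transition state is early in both paths.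

One more pair of barriers comes from the method that supplied the geometries. There, the barrier in electronic energy above the separated molecules at B3LYP-D3(BJ)/def2-SVP in the gas phase on the substituted carbon at terminal nitrogen path, 12.5 kcal/mol, and that on the substituted carbon at substituted nitrogen path, 12.7 kcal/mol, are about the same.

What remains is the energy of the two products. In the calculation, the reaction energy in electronic energy between the separate, relaxed molecules of the two sides at ωB97M-V/def2-TZVP//B3LYP-D3(BJ)/def2-SVP in the gas phase on the substituted carbon at substituted nitrogen path, -74.1 kcal/mol, is higher than that on the substituted carbon at terminal nitrogen path, -75.9 kcal/mol.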